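`CO[C:4](=[CH:11]/[CH:8]=[CH2:3])/[CH:9]=[CH:2]\[CH3:10]`

Notes to self: a hydrogen shift along a methoxy-bearing chain. The methoxy group sits on C4, and C4 is the middle atom of a chain of seven carbons that runs C10, C2, C9, C4, C11, C8, C3. One end, C10, is a methyl carbon bound to C2. The other end, C3, is a methylene carbon bound to C8. Neither reacting end carries the methoxy group, which stands three bonds from each of them. In the drawn reactant the double bonds are C4-C11, C2-C9 and C8-C3.

H10 leaves C10 and lands on C3: H10-C10 breaks and H10-C3 forms. C10-C2, C9-C4 and C11-C8 rise to double bonds. C2-C9, C4-C11 and C8-C3 drop to single bonds. Written without labels, the reactant `C=C/C=C(\C=C/C)OC` and the product `C=C/C=C(\C=C/C)OC` are one molecule.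

From the structures one would expect a thermal hydrogen migration along the conjugated chain. The forecaster reasoned that the shift runs concerted with no charge separation. It pictured the chain twisting into a helix that passes the hydrogen from one face to the other. The forecaster thought that the reactant needs no prior isomerization. It expected the methoxy group on C4 to soften the pi system and to trim the barrier against that of the unsubstituted triene. The forecaster reasoned that the two arms merely exchange roles, so the two sides should be equal in energy.

Now the energies, and first the convention. Energies are given in electronic energy at ωB97M-V/def2-TZVP//B3LYP-D3(BJ)/def2-SVP in the gas phase, unless something else is named, and a barrier is counted from the reactant at its lowest located minimum. The climb from reactant to saddle point comes out as a 28.2 kcal/mol barrier in electronic energy above the reactant at its lowest located minimum at ωB97M-V/def2-TZVP//B3LYP-D3(BJ)/def2-SVP in the gas phase. The blind forecast of 22.0 kcal/mol for the barrier in electronic energy above the reactant at its lowest located minimum at ωB97M-V/def2-TZVP//B3LYP-D3(BJ)/def2-SVP in the gas phase was 6.2 kcal/mol too low.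

Zero-point energy is the next term to bring in, and with it the calculation has a 25.7 kcal/mol barrier in electronic energy with zero-point energy above the reactant at its lowest located minimum at ωB97M-V/def2-TZVP//B3LYP-D3(BJ)/def2-SVP in the gas phase. The enthalpy of activation is the enthalpy difference between the saddle point and the reactant: the electronic energy difference plus the zero-point and thermal terms. For this hydrogen shift that quantity comes to a 24.6 kcal/mol barrier in enthalpy above the reactant at its lowest located minimum at ωB97M-V/def2-TZVP//B3LYP-D3(BJ)/def2-SVP in the gas phase. Going from electronic energy to enthalpy at B3LYP-D3(BJ)/def2-SVP in the gas phase lowers the barrier, counted from the reactant at its lowest located minimum, by 3.6 kcal/mol.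

Next is free energy with harmonic modes, which gives a 27.8 kcal/mol barrier in free energy (harmonic, 1 atm) above the reactant at its lowest located minimum at ωB97M-V/def2-TZVP//B3LYP-D3(BJ)/def2-SVP in the gas phase. Going from electronic energy to free energy (harmonic, 1 atm) at B3LYP-D3(BJ)/def2-SVP in the gas phase moves the barrier, counted from the reactant at its lowest located minimum, by 0.4 kcal/mol, which counts as about the same. Low modes handled after Grimme give a 27.2 kcal/mol barrier in free energy (low modes after Grimme, 1 atm) above the reactant at its lowest located minimum at ωB97M-V/def2-TZVP//B3LYP-D3(BJ)/def2-SVP in the gas phase. The standard state is the remaining switch: the harmonic count gives a 27.8 kcal/mol barrier in free energy (harmonic, 1 M) above the reactant at its lowest located minimum at ωB97M-V/def2-TZVP//B3LYP-D3(BJ)/def2-SVP in the gas phase, and the Grimme count gives a 27.2 kcal/mol barrier in free energy (low modes after Grimme, 1 M) above the reactant at its lowest located minimum at ωB97M-V/def2-TZVP//B3LYP-D3(BJ)/def2-SVP in the gas phase.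

Back in electronic energy, counted from the minimum at the reactant end of the path, the calculation shows a 25.0 kcal/mol barrier in electronic energy above the minimum at the reactant end of the path at ωB97M-V/def2-TZVP//B3LYP-D3(BJ)/def2-SVP in the gas phase.

Remaining item: the balance between the two ends of the step. Here the calculation has a reaction energy of 0.0 kcal/mol in electronic energy between the separate, relaxed molecules of the two sides at ωB97M-V/def2-TZVP//B3LYP-D3(BJ)/def2-SVP in the gas phase. The blind forecast of 0.0 kcal/mol for the reaction energy in electronic energy between the separate, relaxed molecules of the two sides at ωB97M-V/def2-TZVP//B3LYP-D3(BJ)/def2-SVP in the gas phase was exactly right, which counts as a hit.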